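Take the left side first: on `CC[C:6]#[N+:4][N-:2]C` you find an ethyl group on C6 and a methyl group on N2, and on `C[Si](C)(C)[C:8]#[CH:1]` a trimethylsilyl group on C8 and a hydrogen on C1. The right side is `CC[c:6]1[n:4][n:2](C)[c:8]([Si](C)(C)C)[cH:1]1`. The step drawn here, read from left to right, is a 1,3-dipolar cycloaddition of a nitrile imine to an alkyne. What is each molecule, then? In the nitrile imine, the chain C6, N4, N2 has a triple bond C6-N4 and a single bond N4-N2, with a formal positive charge on N4 and a formal negative charge on N2. The alkyne has its triple bond between C1 and C8, with C1 at the chain end. Which end meets which? C6-C1 forms between the ethyl-bearing carbon and the hydrogen-bearing carbon, and N2-C8 forms between the methyl-bearing nitrogen and the silicon-bearing carbon. What is gone on the product side? You will find no bond that breaks; draw the ring with alternating bonds, and C6-N4 drops to a double bond and C1-C8 drops to a double bond. The product is a five-membered ring with two nitrogens side by side, and you see no formal charge on it. A reaction energy is the difference between the separate, relaxed molecules of the two sides; the two levels differ in how the energy is computed, not in the structures: the geometries are those of B3LYP-D3(BJ)/def2-SVP; electronic energies in the gas phase are used throughout. This step's reaction energy reads -97.7 kcal/mol at B3LYP/def2-SVP and -106.4 kcal/mol at B3LYP-D3(BJ)/def2-SVP, a shift of -8.7 kcal/mol. Over 384 counted steps of this class, the shift has a median of -7.7 kcal/mol, eight of ten from -9.7 kcal/mol to -5.3 kcal/mol; this step is among those counted and lies inside that span. For a further step in this class, its reaction energy at B3LYP/def2-SVP less 7.7 kcal/mol stands for the one at B3LYP-D3(BJ)/def2-SVP, give or take 2.4 kcal/mol, that span's farthest reach from its median; what the margin covers is the shift's spread among the counted steps, not the error of either level. For this step the rule yields -97.7 kcal/mol less 7.7 kcal/mol, that is -105.4 kcal/mol, against -106.4 kcal/mol at B3LYP-D3(BJ)/def2-SVP; the difference, 1.0 kcal/mol, is inside the margin.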